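Pair to keep straight, the 4-cyanophenyl member and then the 2-furyl member: `N#Cc1ccc(C[N+:9]([B-:7](F)(F)[CH2:8][CH:3]=[CH2:1])=[CH2:6])cc1>>N#Cc1ccc(C[N:9]([B:7](F)F)[CH2:6][CH2:1][CH:3]=[CH2:8])cc1` and `F[B-:7](F)([CH2:8][CH:3]=[CH2:1])[N+:9](Cc1ccco1)=[CH2:6]>>F[B:7](F)[N:9](Cc1ccco1)[CH2:6][CH2:1][CH:3]=[CH2:8]`. The pair shown is made of two reactions of a single class: each time, from left to right as drawn, a transfer of the allyl group from boron to the imine carbon within the adduct of an allylborane with an imine, over a ring of six, giving an aminoborane.

Same in both members: the labelled atoms C1, C3, C8, B7, N9 and C6, and everything that happens to their bonds, so I only need to write this out once. The left-hand side is one molecule. B7 carries two fluorines, N9 and the allyl chain, which is attached through C8 and ends in the C3 to C1 double bond. N9 is double-bonded to the methylene carbon C6. B7 has a formal minus charge and N9 a formal plus charge. The right-hand side is again one molecule, now with no formal charges. N9 holds a four-carbon chain running through C6, C1, C3 and C8, with its double bond between C3 and C8. C1-C6 is the new bond. C8-B7 breaks. C3-C8 rises to a double bond, while C1-C3 and N9-C6 each drop to a single bond.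

Now the one group that changes. N9 also bears an unlabelled methylene carbon, and that carbon carries the group. In the 4-cyanophenyl member it is a benzene ring with the cyano group opposite the point of attachment. In the 2-furyl member it is a five-membered ring containing oxygen, attached at the carbon next to that oxygen. On each side the group stands further off from the atoms whose bonds change. Two bonds separate its attachment carbon from N9.

Both reaction energies are defined alike: the difference between the reactant and the product, each at its lowest located minimum, with the left-hand side subtracted; two reaction energies within 1.0 kcal/mol of each other are too close to call; otherwise the more negative one is named as the lower; neither the kind of energy nor the medium changes: each number is an electronic reaction energy in the gas phase; structures are not part of the comparison: reactants and products are those optimised at B3LYP-D3(BJ)/def2-SVP for both levels. For the reaction energy at B3LYP-D3(BJ)/def2-SVP the calculation returns -25.1 kcal/mol for the 4-cyanophenyl member and -24.4 kcal/mol for the 2-furyl member; with a difference of 0.7 kcal/mol no lower member is named. The reaction energies at B3LYP-D3(BJ)/def2-TZVP are -25.1 kcal/mol (the 4-cyanophenyl member) and -23.6 kcal/mol (the 2-furyl member); the 4-cyanophenyl member's reaction energy is the lower of the two, by 1.5 kcal/mol. Subtracting the 4-cyanophenyl member's reaction energy from the 2-furyl member's gives the energy of a formal exchange: the 2-furyl member's reaction forwards, the 4-cyanophenyl member's backwards. As the level changes, the 4-cyanophenyl member's reaction energy shifts by 0.0 kcal/mol, the 2-furyl member's by +0.8 kcal/mol; that takes the difference from +0.7 kcal/mol to +1.5 kcal/mol: a change of 0.8 kcal/mol. From 134 reactions of this class 182 pairs were formed and counted: the median sizes are 0.9 kcal/mol for the shift of a reaction energy and 0.4 kcal/mol for the change of a difference; in eight pairs out of ten the change stays at 0.8 kcal/mol or less; for the 102 pairs that can be ranked at B3LYP-D3(BJ)/def2-SVP, the ranking at B3LYP-D3(BJ)/def2-TZVP is the same in 90, reversed in none and too close to call in 12; this pair was itself counted for the class. Looking ahead to the next pair of this class, estimate the difference at B3LYP-D3(BJ)/def2-TZVP by the one at B3LYP-D3(BJ)/def2-SVP; eight times out of ten the two lie within 0.8 kcal/mol; the lower member stays the lower in 90 of 102 pairs that can be ranked; a difference changes by 0.4 kcal/mol in the median, a reaction energy on its own shifts by 0.9 kcal/mol: at least twice as much; the counts compare one setting with the other and give no verdict on either level. The rule, applied to this pair, misses by 0.8 kcal/mol, within the 0.8 kcal/mol allowed; the call is too close at B3LYP-D3(BJ)/def2-SVP; at B3LYP-D3(BJ)/def2-TZVP the lower reaction energy belongs to the 4-cyanophenyl member.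

How often such an estimate holds was counted on some computed cases of the class; for further cases it may hold less often.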